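Which bonds form and break in this step? Start from the drawing: `[CoH:1]<-1(<-[CH2:3]=[CH:2]1CNc1nc2c(c(Nc3ccc(F)cc3)n1)cnn2C)(<-[C-]#[O+])(<-[C-:5]#[O+])<-[P:6](c1ccccc1)(c1ccccc1)c1ccccc1>>[Co:1](<-[C-:5]#[O+])([CH2:3][CH2:2]CNc1nc(c2cnn(C)c2n1)Nc1ccc(F)cc1)(<-[C-]#[O+])<-[P:6](c1ccccc1)(c1ccccc1)c1ccccc1`. C2-H1 forms while Co1-H1 and Co1-C2 turn into an agostic contact. The change drawn is an insertion of an alkene into a cobalt-hydrogen bond that gives the linear alkyl.

What sits on the metal? The ligands on Co1 at the start include triphenylphosphine and two carbon monoxide ligands. Co1 also holds H1 and, side-on, the alkene C2-C3. C2 carries a methylene link to an amino group on a fused pyrazolopyrimidine, and that ring system bears a fluoroanilino group and a methyl on nitrogen. H1 is the atom that travels, while C3 stays on Co1 from start to end. Both geometries and energies come from the neural network potential OrbMol v2; OrbMol v2 was fitted to ωB97M-V/def2-TZVPD, and a small network trained at this level on similar steps corrected energies and geometries alike.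

Now for what the drawing leaves open. Which spin state does the complex carry? The complex was computed as a singlet throughout. How does the alkene sit against the Co1-H1 bond? The alkene starts turned across the bond from Co1 to H1 and has not fully lined up at the saddle point. Where does the phosphorus stand relative to the travelling hydrogen? On Co1, P6 starts beside H1, and at the end it still stands beside H1. What does the finished alkyl keep on the metal besides C3? At the end H1 and C2 are held by Co1 in an agostic contact that is not drawn.

Let us walk through the three points, following the travelling hydrogen first. C2-H1 is 1.71 Å in the transition structure and 1.17 Å after the step. Co1-H1 is 1.49 Å at the transition state, against 1.47 Å before the step and 1.73 Å after the step. Co1-C2 comes to 2.10 Å in the transition structure, against 2.06 Å before the step and 2.21 Å after the step. Next come the alkene carbons, which end up as the alkyl chain. C2-C3 moves from 1.40 Å before the step to 1.41 Å at the transition state and to 1.50 Å after the step. Co1-C3 runs from 2.05 Å in the transition structure to 1.96 Å after the step. C5 belongs to a carbon monoxide ligand, and it gives us a view of the rest of the metal. At the transition state Co1-C5 reads 1.78 Å; it is 1.80 Å before the step and 1.75 Å after the step. A pair of angles completes the picture of the hydrogen in transit. The angle C3-Co1-H1 measures 87° at the transition state, and at the saddle point the angle Co1-H1-C2 comes to 82°.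

Now we can turn to the energies. The scale is gas-phase electronic energy, from the starting form. The step crosses a 10.2 kcal/mol barrier. One starting conformer lies behind the barrier. The end lies at -0.2 kcal/mol against the start, which counts as level. One caution goes with these figures: the electronic energies include no zero-point energy, and a hydrogen moves in this step. Just this one step of the cycle was calculated.

What else lies outside this picture? Forms with the ligands rearranged were not computed, and no other reactive group of the molecule was examined. The drawing fixed which carbon ends on cobalt, and the calculation did not choose it.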